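`C[C@@:8]1(c2cccc(F)c2)[CH:3]=[CH:6][O:5]1`

Start with C8, the carbon that carries the groups: a methyl group and a phenyl ring with fluorine meta to the point of attachment. C8 also holds the ring oxygen O5 and the vinyl carbon C3, and it is a stereocentre as drawn. C3 and C6 each carry one hydrogen. The step as drawn is `C[C@@:8]1(c2cccc(F)c2)[CH:3]=[CH:6][O:5]1>>C/[C:8](c1cccc(F)c1)=[CH:3]/[CH:6]=[O:5]`. The step drawn here, read from left to right, is a four-electron ring opening of a 2H-oxete.

On the left stands a four-membered ring of three carbons and one oxygen. Inside it, C3 and C6 share the double bond, and O5 bridges C6 and C8. On the right stands an open-chain unsaturated aldehyde: C6 is the aldehyde carbon, O5 its carbonyl oxygen, and C8 an alkene carbon bearing the methyl group and the aryl ring. O5-C8 breaks. C3-C8 rises to a double bond and O5-C6 rises to a double bond, while C6-C3 drops to a single bond. No new connection between atoms appears on the product side. The stereocentre at C8 is gone, and the product is drawn with the aryl ring and C6 cis across the new carbon-carbon double bond.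

The geometries come from B3LYP-D3(BJ)/def2-SVP and stay the same at both levels; by reaction energy is meant the difference between the reactant and the product, each at its lowest located minimum; all energies are electronic energies in the gas phase. The reaction energy of this step is -28.3 kcal/mol at B3LYP-D3(BJ)/def2-SVP, -23.9 kcal/mol at ωB97M-V/def2-TZVP; that is a shift of +4.4 kcal/mol. Among the 319 steps counted for this class, the shift has a median of +4.3 kcal/mol, eight of ten from +2.6 kcal/mol to +5.8 kcal/mol; among those counted, this step lies inside that span. As to a further step of the class, its reaction energy at B3LYP-D3(BJ)/def2-SVP plus 4.3 kcal/mol stands for the one at ωB97M-V/def2-TZVP; the margin is 1.7 kcal/mol (how far the span above reaches from its median); what the margin covers is the shift's spread among the counted steps, not the error of either level. On this step: -28.3 kcal/mol plus 4.3 kcal/mol gives -24.0 kcal/mol, against -23.9 kcal/mol at ωB97M-V/def2-TZVP, 0.1 kcal/mol away, inside the margin.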